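`Clc1ccccc1[C:6]1=[CH:8][CH2:4]O[CH2:1]1>>Clc1ccccc1-[c:6]1[cH:8][cH:4]o[cH:1]1.[H][H]`

`CC(=O)O[C:6]1=[CH:8][CH2:4]O[CH2:1]1>>CC(=O)O[c:6]1[cH:8][cH:4]o[cH:1]1.[H][H]`

Each of the two reactions drawn here, read from left to right, is a loss of dihydrogen from a five-membered ring (a 1,4-elimination across the ring).

What stays the same in the 2-chlorophenyl member and the acetoxy member is the ring and every atom that reacts. Each reactant is a dihydrofuran: a five-membered ring of four carbon atoms and one oxygen atom, holding one carbon-carbon double bond. The two methylene carbons, C1 and C4, flank the ring oxygen. C4 is bonded to C8, C1 is bonded to C6, and the double bond joins C6 and C8. One hydrogen leaves each methylene carbon: H4-C4 breaks, C1-H1 breaks, and H4-H1 forms. In the same step, C4-C8 and C6-C1 each rise to a double bond, and C8-C6 drops to a single bond. The one group that is changed sits on C6. In the 2-chlorophenyl member it is a benzene ring joined to C6 through a ring carbon, with chlorine on the neighbouring ring position; in the acetoxy member it is an ester group joined to C6 through its single-bonded oxygen. C6 keeps this bond and carries no hydrogen; it is directly bonded to C1, which gives up H1, and stands two bonds away from C4. The products are dihydrogen and a furan that carries the same group on C6.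

Either member's barrier starts from the reactant at its lowest located minimum; no structure is optimised anew for either level: the geometries are those of B3LYP-D3(BJ)/def2-SVP; a gap is called only where it is larger than 1.0 kcal/mol; the kind of energy and the medium stay the same throughout: electronic energy, in the gas phase. For the 2-chlorophenyl member the barrier at B3LYP-D3(BJ)/def2-SVP is 50.4 kcal/mol, for the acetoxy member it is 52.8 kcal/mol; the gap is 2.4 kcal/mol, and the lower barrier is the 2-chlorophenyl member's. At ωB97M-V/def2-TZVP, the 2-chlorophenyl member has a barrier of 53.1 kcal/mol and the acetoxy member one of 55.9 kcal/mol: the two lie 2.8 kcal/mol apart, and the 2-chlorophenyl member has the lower barrier. Going from B3LYP-D3(BJ)/def2-SVP to ωB97M-V/def2-TZVP, the barrier of the 2-chlorophenyl member moves by +2.7 kcal/mol, that of the acetoxy member by +3.1 kcal/mol; the gap, the acetoxy member's barrier less the 2-chlorophenyl member's, goes from +2.4 kcal/mol to +2.8 kcal/mol: a move of 0.4 kcal/mol. Across 213 counted pairs of 178 reactions in this class, a single barrier moves by a median of 2.7 kcal/mol, the gap of a pair by a median of 0.1 kcal/mol, signs left aside; eight of ten gaps stay within 0.3 kcal/mol; 60 of the pairs have a gap that is called at B3LYP-D3(BJ)/def2-SVP: at ωB97M-V/def2-TZVP the order is kept in 56 of these, turned round in none and too close to call in 4; this pair is among those counted. If a further pair of this class is in question, the gap at B3LYP-D3(BJ)/def2-SVP carries over to ωB97M-V/def2-TZVP as it is, within 0.3 kcal/mol in eight cases of ten; against a gap's 0.1 kcal/mol, a barrier's own median move is 2.7 kcal/mol: twice as much or more; what is counted is what the change of level does to a pair's gap, not the error of either level. With 0.4 kcal/mol, the move of this pair's gap lies beyond the allowance of 0.3 kcal/mol; the pair's order holds: the 2-chlorophenyl member has the lower barrier at B3LYP-D3(BJ)/def2-SVP and at ωB97M-V/def2-TZVP.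

How often such an estimate holds was counted on some computed cases of the class; for further cases it may hold less often.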